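`C/[C:3](c1ccc(C#N)cc1)=[S+:9]\[O-:1].FC(F)(F)[C:7]#[CH:4]`

The reacting carbon C3 carries a methyl group and a para-cyanophenyl group, the reacting carbon C7 carries a trifluoromethyl group, and the reacting carbon C4 carries a hydrogen: `C/[C:3](c1ccc(C#N)cc1)=[S+:9]\[O-:1].FC(F)(F)[C:7]#[CH:4]>>C[C@:3]1(c2ccc(C#N)cc2)[S:9][O:1][C:7](C(F)(F)F)=[CH:4]1`. The step drawn here, read from left to right, is a 1,3-dipolar cycloaddition of a sulfine (a thiocarbonyl oxide) to an alkyne. This sulfine has two forms, and this step starts from the one with the larger group on carbon across from the oxygen; its barrier and reaction energy count from that form alone.

What does each molecule bring to the step? In the sulfine, C3 is doubly bonded to S9, and S9 is singly bonded to O1. S9 bears a formal positive charge and O1 a formal negative charge, and neither atom carries any further group. C3 and O1 are the two ends of this chain of three atoms. The alkyne brings its triple bond, C4-C7.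

Which new bonds join the two molecules? Two bonds form, C3-C4 and O1-C7. The oxygen end of the sulfine is bonded in the product to the carbon with the trifluoromethyl group, and the carbon end to the carbon with the hydrogen.

What becomes of the multiple bonds of the starting molecules? C3-S9 drops to a single bond, and C4-C7 is drawn as a double bond in the product. The formal charges on S9 and O1 are gone.

What does the product look like? It has a five-membered ring made of C3, S9, O1, C7 and C4. In it, C3 bears four different partners, the methyl group, the para-cyanophenyl group, S9 and C4, and the drawing gives that carbon one configuration.

Every structure stays as optimised in the gas phase; a solvent model changes the energy alone; the barriers told here are electronic energies, all at B3LYP-D3(BJ)/def2-SVP; as its zero a barrier has the separated molecules. This step's barrier is 11.1 kcal/mol in the gas phase and 12.1 kcal/mol in a conductor-like polarizable continuum model of toluene, and the shift is +1.0 kcal/mol. Across the 695 steps counted in this class, eight of ten shifts lie from +0.9 kcal/mol to +2.3 kcal/mol, around a median of +1.7 kcal/mol; this step belongs to those counted and lies within that span. With a further step of the class in view, the barrier in the gas phase plus 1.7 kcal/mol serves as the estimate of the one in the conductor-like model of toluene, in most cases within 0.8 kcal/mol, the farthest that the span runs from its median; the margin takes up the spread of the shift: how near a continuum model comes to a real solvent is another matter. Carried out on this step, the rule gives 11.1 kcal/mol plus 1.7 kcal/mol, that is 12.8 kcal/mol, beside 12.1 kcal/mol computed in the conductor-like model of toluene, so that 0.7 kcal/mol lies between the two, inside the margin; the barrier in the gas phase, left as it is, lies 1.0 kcal/mol from the value computed in the conductor-like model of toluene.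

How often such an estimate holds was counted on some computed cases of the class; for further cases it may hold less often.

The def2-SVP basis is too small for the bonds of oxidised sulfur. B3LYP-D3(BJ)/def2-SVP puts this step's gas-phase barrier too low: on the same geometries ωB97M-V/def2-TZVP gives 20.0 kcal/mol.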